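Look at which groups sit on the reacting atoms in the step in front of you: `C/[N:2]=[N+:6](\C)[N-:5]C(=O)C(F)(F)F.C[CH:8]=[CH2:3]>>C[N:2]1[N:6](C)[N:5](C(=O)C(F)(F)F)[CH2:3][C@@H:8]1C`. The step drawn here, read from left to right, is a 1,3-dipolar cycloaddition of an azimine to an alkene. What do you find on the nitrogen chain of `C/[N:2]=[N+:6](\C)[N-:5]C(=O)C(F)(F)F`? N2 carries a methyl group and is joined by a double bond to N6, which carries a methyl group too and the formal positive charge. N5, joined to N6 by a single bond, carries the formal negative charge and a trifluoroacetyl group. And the alkene `[CH2:3]=[CH:8]C`? It is propene: C8 carries a methyl group and one hydrogen, and C3 is the methylene end of the double bond C8-C3. Which bonds are new? There are two: N2-C8 forms between the two methyl-bearing atoms, and N5-C3 forms between the acylated nitrogen and the methylene end. N2-N6 drops to a single bond, and C8-C3 drops to a single bond. What do you get? The product `C[C@H:8]1[CH2:3][N:5](C(=O)C(F)(F)F)[N:6](C)[N:2]1C` is a five-membered ring of N2, N6, N5, C3 and C8, with no formal charges. The zero of every barrier is the separated molecules; the level is B3LYP-D3(BJ)/def2-SVP throughout, and the kind of energy is electronic; every structure stays as optimised in the gas phase; a solvent model changes the energy alone. In a conductor-like polarizable continuum model of acetonitrile this step's barrier is 8.5 kcal/mol; in the SMD (solvation model based on density) continuum model of acetonitrile it is 7.6 kcal/mol; the shift with the change of model is -0.9 kcal/mol. Across the 224 steps counted in this class, the shift of the barrier has -0.7 kcal/mol as its median and -1.2 kcal/mol to -0.3 kcal/mol as the span of eight in ten; this step, itself counted, lies within that span. Should a further step of the class come up, its barrier in the conductor-like model of acetonitrile less 0.7 kcal/mol stands for the one in the SMD model of acetonitrile; the margin on that is 0.5 kcal/mol, the farthest that the span runs from its median; what the margin covers is the shift's spread among the counted steps, not a model's error; at 0.5 kcal/mol the margin is over half of the median's 0.7 kcal/mol: the rule says which way the barrier shifts rather than how far. This step's barrier by the rule is 8.5 kcal/mol less 0.7 kcal/mol, which is 7.8 kcal/mol, and the calculation in the SMD model of acetonitrile has 7.6 kcal/mol; the gap, 0.2 kcal/mol, lies inside the margin; without the 0.7 kcal/mol of the rule the gap is 0.9 kcal/mol. On the same geometries the more reliable ωB97M-V/def2-TZVP puts this step's gas-phase barrier 7.0 kcal/mol higher than B3LYP-D3(BJ)/def2-SVP does.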